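From `Cl[C:5]#[N+:3][O-:2].c1coc([CH:6]=[O:4])n1>>Cl[C:5]1=[N:3][O:2][C@H:6](c2ncco2)[O:4]1`, the bonds that have to be made are C5-O4 and O2-C6, and the multiple bonds that have to be opened are C5-N3 and O4-C6. As drawn, from left to right, this step is a 1,3-dipolar cycloaddition of a nitrile oxide to a carbonyl group. The nitrile oxide `[O-:2][N+:3]#[C:5]Cl` is a short chain of atoms: chlorine on C5, C5 triply bonded to N3, and N3 singly bonded to O2. As drawn, N3 carries a formal positive charge and O2 a formal negative charge, and the molecule as a whole is neutral. Chlorine is the one substituent on C5, and this molecule has no hydrogen atom. The second molecule, `[O:4]=[CH:6]c1ncco1`, is an aldehyde. Its carbonyl carbon C6 is double-bonded to O4, bears one hydrogen and is joined to an oxazole ring, a ring of five atoms made up of one oxygen, one nitrogen and three carbons. The ring carbon that bears C6 stands between the ring oxygen and the ring nitrogen, and each of the other two ring carbons bears one hydrogen. The oxazole ring is drawn the same way on both sides of the arrow. In the reaction, the two ends of the nitrile oxide meet the two ends of the carbonyl group. C5-O4 forms and O2-C6 forms. C5-N3 drops to a double bond and O4-C6 drops to a single bond. The link between N3 and O2 is drawn as a single bond on both sides. The product `Cl[C:5]1=[N:3][O:2][C@H:6](c2ncco2)[O:4]1` contains a new ring of five atoms, closed through C5, N3, O2, C6 and O4, and it carries no formal charges. In that ring C5 bears the chlorine, and C6 bears its hydrogen and the oxazole ring and is drawn as a stereocentre of one configuration. Both barriers count from the separated molecules, at B3LYP-D3(BJ)/def2-SVP in the gas phase, with geometries and harmonic frequencies of that level; in this class two molecules meet at the saddle point. Added here is the change in zero-point energy, the energy that a molecule's vibrations keep even at absolute zero. A correction of +0.9 kcal/mol leads from 6.6 kcal/mol in electronic energy to 7.5 kcal/mol with zero-point energy. In the 47 reactions counted for this class the median correction is +1.0 kcal/mol, four in five from +0.7 kcal/mol to +1.7 kcal/mol. What to try on a further reaction of the class: add 1.0 kcal/mol, allow a margin of 0.7 kcal/mol; at least four cases in five stayed inside that. For this reaction the sum is 7.6 kcal/mol, the computed barrier 7.5 kcal/mol: a gap of 0.1 kcal/mol, inside the margin.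

How often such an estimate holds was counted on some computed cases of the class; for further cases it may hold less often.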